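`C[C:4]#[N+:7][O-:9].COB(OC)[C:1]#[CH:2]>>COB(OC)[c:1]1[o:9][n:7][c:4](C)[cH:2]1`

`C1CC1[C:4]#[N+:7][O-:9].COB(OC)[C:1]#[CH:2]>>COB(OC)[c:1]1[o:9][n:7][c:4](C2CC2)[cH:2]1`

Each of the two reactions drawn here, read from left to right, is a 1,3-dipolar cycloaddition of a nitrile oxide to an alkyne.

In the methyl member and the cyclopropyl member alike, the alkyne is the same molecule: a terminal alkyne in which C1 carries a boron atom with two methoxy groups and C2 carries a hydrogen. The nitrile oxide has the same reacting chain in both, with C4 triply bonded to N7, which has a formal positive charge and is bonded to O9, which has a formal negative charge. Two bonds form in each reaction, C4-C2 and O9-C1, and no bond breaks. C4-N7 drops to a double bond in the drawn product, and so does C2-C1. The formal charges on N7 and O9 are gone there, and these two atoms stay bonded to each other. The one group that differs stands on C4: a methyl group in the methyl member and, in the cyclopropyl member, a cyclopropyl group attached through one of its ring carbons. It sits directly on a reacting atom, one that gains the bond to C2. The products are isoxazoles, five-membered rings running O9, C1, C2, C4, N7. In each, C1 keeps the boron with its two methoxy groups, C2 keeps its hydrogen, and C4 keeps the methyl or cyclopropyl group.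

Electronic energy and the level B3LYP-D3(BJ)/def2-SVP apply to every barrier here; a gap is called only where it is larger than 1.0 kcal/mol; the energies in both media rest on the geometries optimised in the gas phase; for either member a barrier is the height above the separated molecules.

In the gas phase, the methyl member has a barrier of 6.5 kcal/mol and the cyclopropyl member one of 5.4 kcal/mol; the gap is 1.1 kcal/mol, and the lower barrier is the cyclopropyl member's.

The methyl member comes to a barrier of 8.0 kcal/mol in a conductor-like polarizable continuum model of acetonitrile, the cyclopropyl member to one of 7.1 kcal/mol; at 0.9 kcal/mol apart the two are too close to call.

Going from the gas phase to the conductor-like model of acetonitrile, the barrier of the methyl member moves by +1.5 kcal/mol, that of the cyclopropyl member by +1.7 kcal/mol; the gap between the two, counted as the cyclopropyl member's barrier less the methyl member's, changes from -1.1 kcal/mol to -0.9 kcal/mol, by 0.2 kcal/mol.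

Among 244 counted pairs that 171 reactions of the class form, a barrier's move has a median size of 2.0 kcal/mol, a gap's move one of 0.4 kcal/mol, and eight of ten gaps move by no more than 0.9 kcal/mol; the order that is called in the gas phase, in 130 pairs, stands in the conductor-like model of acetonitrile in 107, is turned round in none and is too close to call in 23; this pair is one of those counted.

With a further pair of the class in view, the gap in the conductor-like model of acetonitrile is usually found within 0.9 kcal/mol of the gap in the gas phase; the barriers themselves move at least twice as far: 2.0 kcal/mol in the median against 0.4 kcal/mol; how true the continuum model is lies outside these numbers.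

This pair's own move of the gap, 0.2 kcal/mol, lies within the 0.9 kcal/mol that covers eight cases of ten; the pair's order, called in the gas phase, comes too close to call in the conductor-like model of acetonitrile.

How often such an estimate holds was counted on some computed cases of the class; for further cases it may hold less often.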